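In `COC(=O)[CH:4]=[N+:8]=[N-:1].CN(C)C(=O)[C:6]#[N:5]>>COC(=O)[C@@H:4]1[N:8]=[N:1][N:5]=[C:6]1C(=O)N(C)C` a methyl ester group sits on C4 of the diazo compound, and a dimethylamide group sits, through its carbonyl carbon, on C6 of the nitrile. As drawn, from left to right, this step is a 1,3-dipolar cycloaddition of a diazo compound to a nitrile. C4 also bears one hydrogen and is double-bonded to N8, the central nitrogen with the formal positive charge. N8 is double-bonded to N1, the end nitrogen with the formal negative charge. C6 is triply bonded to N5, and N5 bears no further group. Two bonds form: C4-C6 joins the two carbons, and N1-N5 joins the end nitrogen of the diazo group to the nitrogen of the nitrile. C4-N8 drops to a single bond, and C6-N5 drops to a double bond. New in the product is a five-membered ring of C4, N8, N1, N5 and C6 that carries no formal charges. C4 is now a stereocentre with four single bonds, to its hydrogen, its ester group, N8 and C6. Geometries from B3LYP-D3(BJ)/def2-SVP; on them electronic energies in the gas phase, barriers from the separated molecules. At B3LYP-D3(BJ)/def2-SVP this step's barrier is 16.3 kcal/mol, at ωB97M-V/def2-TZVP 19.9 kcal/mol: a move by +3.6 kcal/mol. Eight of ten of the 55 steps of its class computed alike show a move between +2.9 kcal/mol and +7.6 kcal/mol, with a median of +3.6 kcal/mol: this step lies inside that span. Here the allowance outweighs the class's median move, +3.6 kcal/mol; the barrier at ωB97M-V/def2-TZVP of a next step computed alike is estimated by its barrier at B3LYP-D3(BJ)/def2-SVP with the class's median added, give or take 4.0 kcal/mol: of the steps counted, eight of ten or more bear that out. For this step the sum of 16.3 kcal/mol and the median is 19.9 kcal/mol; the barrier at ωB97M-V/def2-TZVP is 19.9 kcal/mol, 0.0 kcal/mol away, within the allowance; without the median the distance is 3.6 kcal/mol. The 55 steps counted include this step.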